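The two partners can be read from the groups on their reacting atoms. In `[CH2:3]=[CH:6][CH:9]=[O:4]`, C3 is a methylene end, joined through C6 to the carbonyl carbon C9, which bears O4. In `CS/[CH:5]=[CH:8]/C`, the double bond C8-C5 has one group on each carbon: a methylthio group on C5 and a methyl group on C8. The reaction as drawn is `[CH2:3]=[CH:6][CH:9]=[O:4].CS/[CH:5]=[CH:8]/C>>CS[C@H:5]1[O:4][CH:9]=[CH:6][CH2:3][C@@H:8]1C`. The step drawn here, read from left to right, is a hetero-Diels-Alder reaction of a heterodiene with an alkene. The donor group on the alkene sits under the heterodiene's two inner atoms, and the group on the alkene's other carbon points away from them.

Two bonds form, C3-C8 and O4-C5, and a six-membered ring closes that holds O4, C9, C6, C3, C8 and C5. In the drawn ring C6-C9 rises to a double bond, while C3-C6, C9-O4 and C8-C5 each drop to a single bond.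

From these structures one would expect the sulfur lone pair to push electron density through the double bond onto C8. The forecaster reasoned that C8 would reach for the electrophilic end C3 and that O4 would catch C5. The forecaster argued that the polarization would bring C3-C8 on before O4-C5 along the path. It reasoned that both bonds should still form in a single event through one transition state, with no intermediate. The forecaster thought that sulfur would stabilise the cationic character developing on C5 and that the methyl group on C8 would add some cost and some donation to the barrier. The forecaster judged that the transition state should lie at a central point of the path, with the carbon-carbon bond partly made and the carbon-oxygen bond barely begun.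

The path can now be followed from the reactant end toward the product end. What follows is electronic energy at B3LYP-D3(BJ)/def2-SVP in the gas phase, with each barrier counted from the complex of the two partners, wherever nothing else is named. Bond orders are Wiberg bond orders in the IAO basis.

Where does the transition state lie? The transition state is reached at 36% of the stretch of the path in which the bonds change. On its position, the blind forecast that the transition state would be central does not hold: judged by how far the bond changes have come at the transition state, 38% on average (under 40% early, over 60% late), the transition state is early; the per cent of the stretch says where it lies on the way, which is another measure.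

At that saddle point the climb comes out as a barrier that comes to 20.7 kcal/mol above the complex of the two partners, in electronic energy at ωB97M-V/def2-TZVP//B3LYP-D3(BJ)/def2-SVP in the gas phase. The path's own profile has a barrier that comes to 16.3 kcal/mol above the complex of the two partners, in electronic energy at B3LYP-D3(BJ)/def2-SVP in the gas phase. The blind forecast of 22.0 kcal/mol for the barrier in electronic energy above the complex of the two partners at B3LYP-D3(BJ)/def2-SVP in the gas phase turned out 5.7 kcal/mol too high.

The bonds to look at next are C3-C8 and O4-C5. 50% into the stretch of the path in which the bonds change, the electronic energy at B3LYP-D3(BJ)/def2-SVP in the gas phase stands at 15.7 kcal/mol above the complex of the two partners; C3-C8 is 1.68 Å long (bond order 0.78), O4-C5 is 2.51 Å long (0.20).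

Which of the two, C3-C8 or O4-C5, changes first? C3-C8 reaches half of its change at 30% of the stretch of the path in which the bonds change, and O4-C5 reaches half of its change at 75% of that stretch. The blind forecast that C3-C8 would change before O4-C5 along the path holds: along the path C3-C8 changes before O4-C5. As for the shape of the path, the forecast that the path would run in one stage holds: the path runs in one stage.

The pair C3-C8 and O4-C5 comes up once more. 97% into the stretch of the path in which the bonds change, the electronic energy at B3LYP-D3(BJ)/def2-SVP in the gas phase stands at 6.7 kcal/mol below the complex of the two partners; C3-C8 is 1.55 Å long (bond order 0.97), O4-C5 is 1.62 Å long (0.81). From the point at 97% of that stretch the energy has 16.4 kcal/mol yet to fall to the minimum at the product end of the path. The step carries a -23.1 kcal/mol reaction energy between the minima at the two ends of the path, in electronic energy at B3LYP-D3(BJ)/def2-SVP in the gas phase.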